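Before any energy is quoted, what do the drawn structures alone say? The reactant `O[c:9]1[cH:7]o[nH:3][c:1]1=[O:6]` is a five-membered ring. C1 carries the exocyclic oxygen O6 and is bonded to N3, which bears a hydrogen and is bonded in turn to the ring oxygen. That oxygen is bonded to C7, a ring carbon with one hydrogen. C9 sits between C7 and C1 and carries a hydroxyl group. The product `O[C:9]([C@H:7]1O[NH:3]1)=[C:1]=[O:6]` keeps the hydroxyl group on C9 and the bond between N3 and the ring oxygen.

Which bonds have to change to get from one drawing to the other? N3-C1 breaks, which opens the five-membered ring. N3-C7 forms, so a three-membered ring of C7, the oxygen and N3 closes. C9-C7 drops to a single bond. C1-C9 rises to a double bond, and C1 then stands between two double bonds, one to C9 and one to O6. At the saddle point the reacting atoms form a ring of four atoms.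

The whole change is written `O[c:9]1[cH:7]o[nH:3][c:1]1=[O:6]>>O[C:9]([C@H:7]1O[NH:3]1)=[C:1]=[O:6]`. The saddle point and the minima on both sides of it were optimised at B3LYP-D3(BJ)/def2-SVP; every other level enters as a single point on those geometries. What has to be settled before a barrier means anything? The convention: unless something else is named, an energy here is an electronic energy at B3LYP-D3(BJ)/def2-SVP in the gas phase, and a barrier is counted from the minimum at the reactant end of the path.

How high is the climb, and how does the number depend on the level that is asked? The calculation gives an 88.2 kcal/mol barrier in electronic energy above the minimum at the reactant end of the path at B3LYP-D3(BJ)/def2-SVP in the gas phase. With the same functional and basis set, the dispersion term left out, it gives an 88.0 kcal/mol barrier in electronic energy above the minimum at the reactant end of the path at B3LYP/def2-SVP//B3LYP-D3(BJ)/def2-SVP in the gas phase. The next functional in the row yields an 88.6 kcal/mol barrier in electronic energy above the minimum at the reactant end of the path at M06-2X/def2-TZVP//B3LYP-D3(BJ)/def2-SVP in the gas phase. The third yields an 86.7 kcal/mol barrier in electronic energy above the minimum at the reactant end of the path at ωB97M-V/def2-TZVP//B3LYP-D3(BJ)/def2-SVP in the gas phase.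

Where does the product end of the path lie? The calculation gives a reaction energy of 52.1 kcal/mol in electronic energy between the minima at the two ends of the path at B3LYP-D3(BJ)/def2-SVP in the gas phase. Then comes a reaction energy of 51.6 kcal/mol in electronic energy between the minima at the two ends of the path at B3LYP/def2-SVP//B3LYP-D3(BJ)/def2-SVP in the gas phase. Next stands a reaction energy of 44.9 kcal/mol in electronic energy between the minima at the two ends of the path at M06-2X/def2-TZVP//B3LYP-D3(BJ)/def2-SVP in the gas phase. The row closes with a reaction energy of 46.1 kcal/mol in electronic energy between the minima at the two ends of the path at ωB97M-V/def2-TZVP//B3LYP-D3(BJ)/def2-SVP in the gas phase.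

What remains is the size of each move of the barrier against the level of the geometries, in the same order. According to the calculation, going from B3LYP-D3(BJ)/def2-SVP to B3LYP/def2-SVP//B3LYP-D3(BJ)/def2-SVP, in electronic energy in the gas phase, moves the barrier, counted from the minimum at the reactant end of the path, by 0.2 kcal/mol, which counts as about the same. Likewise, going from B3LYP-D3(BJ)/def2-SVP to M06-2X/def2-TZVP//B3LYP-D3(BJ)/def2-SVP, in electronic energy in the gas phase, moves the barrier, counted from the minimum at the reactant end of the path, by 0.4 kcal/mol, which counts as about the same. Finally, going from B3LYP-D3(BJ)/def2-SVP to ωB97M-V/def2-TZVP//B3LYP-D3(BJ)/def2-SVP, in electronic energy in the gas phase, lowers the barrier, counted from the minimum at the reactant end of the path, by 1.5 kcal/mol.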